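Bonds to make and break in `C[C@@H:5]1[N:6]=[N:2][CH2:8][CH:1]=[C:9]1C(F)(F)F>>C/[CH:5]=[C:9](\C(F)(F)F)[CH:1]=[CH2:8].[N:6]#[N:2]`: C5-N6 breaks, C8-N2 breaks, and no bond forms between atoms that were apart. The reactant is a six-membered ring that holds two neighbouring nitrogens joined by a double bond, plus one carbon-carbon double bond. Going round it, N6 sits on C5 and N2 sits on C8. C8 is a methylene carbon bonded to C1, C1 carries one hydrogen and is double-bonded to C9, and C9 closes the ring onto C5. C5 is a stereocentre with a methyl group and one hydrogen on it, and C9 carries the trifluoromethyl group. The ring is gone in the products, which are an open-chain diene and a molecule of dinitrogen. C5-C9 rises to a double bond, C1-C8 rises to a double bond, and C9-C1 drops to a single bond. C8 ends as a methylene end, and C5 keeps one hydrogen and the methyl group on its new double bond. N2-N6, double in the ring, becomes the triple bond of the departing dinitrogen. Of this reaction's class 48 reactions are computed by us and summarised on a card (the numbers of one class's reactions, counted together); each is, as drawn, a retro-Diels-Alder loss of dinitrogen from a 3,6-dihydropyridazine to a diene; these reactions all start from a 3,6-dihydropyridazine with groups beside nitrogen and on the double bond; where a reaction has more than one path, the card counts the one that forms the new stereogenic double bond in the (Z) form. A barrier counts from the minimum at the reactant end of the path; all energies are electronic, at ωB97M-V/def2-TZVP//B3LYP-D3(BJ)/def2-SVP in the gas phase. The card's barriers: median 14.0 kcal/mol; eight in ten from 11.0 kcal/mol to 16.7 kcal/mol. As an estimate for a member left out, the median of the others has a mean absolute error of 2.1 kcal/mol; for 40% of the members it lies within two kcal/mol. For this reaction, left out of the count, the card says 14.0 kcal/mol. Computed, this reaction's barrier comes to 11.4 kcal/mol. That lies inside the span of the card's middle eight tenths. The estimate came out 2.6 kcal/mol too high, a miss about as large as the card's mean error of 2.1 kcal/mol. The two breaking bonds go by length on the card: the shorter of each reaction with the shorter ones, the longer with the longer; at the saddle point, in eight of ten of the card's reactions one breaking bond (C5-N6, set beside the card's shorter ones; the two are equally long here) measures between 1.71 Å and 1.84 Å; the card's estimate is 1.80 Å, the calculated length 1.83 Å; in eight of ten of the card's reactions the other breaking bond (C8-N2, set beside the card's longer ones) measures between 1.85 Å and 1.97 Å; the card's estimate is 1.88 Å, the calculated length 1.83 Å.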